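The reactant `N/[CH:7]=[N:4]/[CH2:3][OH:9]` is a short open chain. C7 bears an amino group and one hydrogen, and it is joined to N4 by a double bond. N4 is joined by a single bond to C3, a methylene carbon that carries the hydroxyl oxygen O9. The step as drawn is `N/[CH:7]=[N:4]/[CH2:3][OH:9]>>N[CH:7]([N:4]=[CH2:3])[OH:9]`. Read side against side, the hydroxyl group has moved from C3 to C7, and the double bond has moved as well: C7-O9 forms, C3-O9 breaks, C7-N4 drops to a single bond, and C3-N4 rises to a double bond. In the product the amino and hydroxyl groups stand on the same carbon, C7, and C3 has become a methylene end. At the transition state the reacting atoms C3, N4, C7 and O9 form a ring of four atoms.

What would one expect from these structures alone? The forecaster reasoned that a cyclic transition state of this kind would be poorly aligned for orbital overlap. It expected a high barrier on that account. Two effects were expected to moderate the cost. The lone pair of N4 should build a partial double bond to C3 as O9 pulled away, and the amino group on C7 should donate into the nitrogen-carbon-nitrogen system. The forecaster argued that the amino and hydroxyl groups in the product would stabilise each other, so the step should be close to thermoneutral. The forecaster concluded that these effects would offset the cost in part and that the barrier would stay high.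

The sequence of the bond changes was reasoned from the two carbons. The forecaster argued that C3 could accommodate a partial positive charge once O9 began to leave. It reasoned that C7 would be reluctant to accept the oxygen while its amino group kept it electron rich. The forecaster expected C3-O9 to lengthen first, and it expected C7-O9 to form later along the same continuous path. A step close to thermoneutral should place the transition state near the middle of the path. The forecaster pictured a single concerted stage and expected no intermediate on the way.

Now to the path itself, taken from the reactant end. For the energies that follow, the level is B3LYP-D3(BJ)/def2-SVP in the gas phase and the energies are given in electronic energy, unless something else is named; a barrier is counted from the minimum at the reactant end of the path. For the bonds, by bond order is meant the Wiberg bond order in the IAO basis, by charge the IAO charge. The atom to watch is O9, with its two bonds to carbon. Along the path, 26% into the stretch of the path in which the bonds change, the electronic energy at B3LYP-D3(BJ)/def2-SVP in the gas phase stands at 48.5 kcal/mol above the minimum at the reactant end of the path; C7-O9 is 2.16 Å long (bond order 0.16), C3-O9 is 1.83 Å long (0.71).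

Where does the transition state lie? The transition state comes at 47% of the stretch of the path in which the bonds change. The blind forecast that the transition state would be central holds: judged by how far the bond changes have come, the transition state is central.

How high is that saddle point? The calculation assigns it a barrier of 58.9 kcal/mol in electronic energy above the minimum at the reactant end of the path at B3LYP-D3(BJ)/def2-SVP in the gas phase. Beside this value stands a barrier of 59.9 kcal/mol in electronic energy above the minimum at the reactant end of the path at ωB97M-V/def2-TZVP//B3LYP-D3(BJ)/def2-SVP in the gas phase. For the height, the blind forecast of 45.0 kcal/mol for the barrier in electronic energy above the minimum at the reactant end of the path at B3LYP-D3(BJ)/def2-SVP in the gas phase lies 13.9 kcal/mol under the calculated value.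

Do the two carbon-oxygen bonds change together, or one after the other? C3-O9 is half changed at 42% of the stretch of the path in which the bonds change; C7-O9 is half changed at 54% of that stretch. Concerning the sequence, the blind forecast that C3-O9 would change before C7-O9 along the path has the numbers leaning in its favour: they put C3-O9 ahead, though not by enough on every measure for a firm call. The forecast that the path would run in one stage holds: along the path the bonds change in one stage.

The next place to look lies beyond the saddle point, at the same two bonds. 77% into the stretch of the path in which the bonds change, the electronic energy at B3LYP-D3(BJ)/def2-SVP in the gas phase stands at 41.6 kcal/mol above the minimum at the reactant end of the path; C7-O9 is 1.75 Å long (bond order 0.70), C3-O9 is 2.31 Å long (0.09). The point at 77% of that stretch is not the path's end: its energy stands 31.3 kcal/mol above the minimum at the product end of the path. The calculation gives a reaction energy in electronic energy between the minima at the two ends of the path at B3LYP-D3(BJ)/def2-SVP in the gas phase that comes to 10.3 kcal/mol. At this level and between these minima, the step is more uphill than the nearly thermoneutral one that the forecaster expected.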